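Bonds to make and break in `C[C@H:5]1[CH:9]=[CH:7][CH2:4][S@:2](=O)[O:1]1>>C/[CH:5]=[CH:9]\[CH:7]=[CH2:4].O=[S:2]=[O:1]`: C4-S2 breaks and C5-O1 breaks, and no new bond joins two atoms that start apart. Notes to self on what each molecule is. The reactant `C[C@H:5]1[CH:9]=[CH:7][CH2:4][S@:2](=O)[O:1]1` is a six-membered ring running O1, S2, C4, C7, C9, C5 and back to O1. The products are the open-chain diene `C=C/C=C\C` and sulfur dioxide `O=S=O`. As drawn, from left to right, this step is a retro-hetero-Diels-Alder loss of sulfur dioxide from a sultine to a diene.

Now walk round the reactant atom by atom. O1 is the ring oxygen, singly bonded to both S2 and C5. S2 carries O1, C4 and a second oxygen outside the ring, drawn double-bonded and unlabelled. C4 is a methylene, two hydrogens on it, bonded to S2 and C7. C7 and C9 are the ring's two alkene carbons, one hydrogen each, joined by the ring's one carbon-carbon double bond. C5 carries one hydrogen and a methyl group, and it is bonded to O1 and C9. That methyl group is the one substituent on the ring carbons, and it sits directly on a reacting atom, C5. S2 and C5 are both drawn with a defined configuration.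

Next, the bookkeeping as drawn. With C4-S2 and C5-O1 gone, the ring is cut in two places and two fragments remain: S2 with its two oxygens, and the chain of carbons C4, C7, C9, C5 with the methyl group still on C5. Inside the chain, C4-C7 rises to a double bond, C7-C9 drops to a single bond, and C9-C5 rises to a double bond. In the other fragment, O1-S2 rises to a double bond. Counting drawn double bonds gives two in the reactant and four across the two products. In the diene, C4 is now a methylene end, and the methyl group and C7 are drawn cis across C9-C5. The product drawings carry no stereocentre at C5 or S2. At the saddle point the reacting atoms form a ring of six atoms, endo in shape.

At B3LYP-D3(BJ)/def2-SVP in the gas phase: electronic energies, counted from the minimum at the reactant end of the path; a bond's progress is the share made of its change in Wiberg bond order between the path's two ends. This step's barrier is 23.9 kcal/mol and its reaction energy +10.6 kcal/mol. The saddle point has C4-S2 at 2.31 Å (bond order 0.39) and C5-O1 at 2.00 Å (bond order 0.37). On the mean the two breaking bonds have come 59% of their way at the saddle point; the 276 steps of its class computed alike show a median of 55%, eight of ten between 53% and 57%: this step lies over the upper end of that span. Cut in two at their median reaction energy, +7.3 kcal/mol, these steps part so: the less uphill half has its saddle points at a median of 54%, the other half at 56%: in this class the bonds have come less far at the saddle points of the less uphill steps; this step is of the more uphill half. From class to class: of the 167 classes computed alike, the third whose median reaction energies are the most downhill (-107.9 kcal/mol to -35.0 kcal/mol) has its classes' saddle points at a median of 26%, the middle third 39%, the third at the uphill end (-7.8 kcal/mol to +38.4 kcal/mol) 51%; this step's class, at +7.3 kcal/mol, is of the last third; for related steps textbooks know this direction, the more downhill the earlier the saddle point, as the Hammond postulate. Within 2 points of the median of this step's class: there lie eight of ten or more of its steps, and so much a next step of the class has to allow for; less far the less uphill that next step is.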